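A forecast for this step rests on what the drawn structures offer: the two molecules, the bonds that change, the level and the medium, and no number from the calculation. Partner A is `N[CH:2]=O`, which bears C2 and H2, and partner B is `C=[C:5]=[N:3][CH:4]=[CH2:1]`, which bears C1, N3, C4 and C5. As drawn, H2 leaves C2 for the terminal carbon C1, and C2 joins the central carbon C5. C2-H2 breaks, and C1-H2 and C2-C5 form in the same step. C5-N3 drops to a single bond, C4-N3 rises to a double bond and C1-C4 drops to a single bond. The reacting atoms close a ring of six atoms at the transition state.

The forecaster reasoned that a flat and electrophilic C5 would accept C2 with comparative ease. The forecaster judged the carbon-hydrogen bond at C2 to be strong and to lack the usual activation. The amino group on C2 was expected to weaken it only slightly. The forecaster expected a concerted cleavage of that bond to be costly with only a modest polarization to help. That cost was expected to fix the height of the barrier. The forecaster pictured H2 roughly midway between C2 and C1 at the transition state. C2-C5 was expected to be still some way from its final length. The forecaster concluded that a midway hydrogen and a partly developed carbon-carbon bond would put the transition state in the middle of the path. It should then look neither like the reactants nor like the product.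

Throughout what follows, energies are given in electronic energy at ωB97M-V/def2-TZVP//B3LYP-D3(BJ)/def2-SVP in the gas phase, unless something else is named, and a barrier is counted from the complex of the two partners. Over the whole step the calculation gives a -31.8 kcal/mol reaction energy in electronic energy between the minima at the two ends of the path at ωB97M-V/def2-TZVP//B3LYP-D3(BJ)/def2-SVP in the gas phase. Both partners deform on the way to the saddle point, and the electronic distortion energy of partner A at B3LYP-D3(BJ)/def2-SVP in the gas phase, 19.7 kcal/mol, is smaller than that of partner B, 35.1 kcal/mol. The 19.7 kcal/mol of electronic energy to distort partner A, the 35.1 kcal/mol of electronic energy to distort partner B and the electronic interaction energy of -22.1 kcal/mol between them add up to the barrier of 32.7 kcal/mol in electronic energy above the separated molecules at B3LYP-D3(BJ)/def2-SVP in the gas phase. The step then costs a barrier of 46.0 kcal/mol in electronic energy above the complex of the two partners at ωB97M-V/def2-TZVP//B3LYP-D3(BJ)/def2-SVP in the gas phase. The blind forecast of 31.0 kcal/mol for the barrier in electronic energy above the complex of the two partners at ωB97M-V/def2-TZVP//B3LYP-D3(BJ)/def2-SVP in the gas phase came out 15.0 kcal/mol too low.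

The geometry of the saddle point comes next. For the bond that H2 makes to C1, the optimised structures have a C1-H2 distance of 1.10 Å at the product end of the path and a C1-H2 distance of 1.46 Å at the transition state. The forecast of 1.45 Å for C1-H2 came out 0.01 Å too short, which counts as a hit. For the bond from C2 to C5, the computed path shows a C2-C5 distance of 1.52 Å at the product end of the path and a C2-C5 distance of 2.14 Å at the transition state. The forecast of 2.20 Å for C2-C5 came out 0.06 Å too long, which counts as a hit. On the side of the bond that breaks, the path has a C2-H2 distance of 1.12 Å at the reactant end of the path and a C2-H2 distance of 1.33 Å at the transition state.

Of the two frontier pairings between the partners, the gap from the HOMO of partner B to the LUMO of partner A at B3LYP-D3(BJ)/def2-SVP, 7.0 eV, is larger than the gap from the HOMO of partner A to the LUMO of partner B at B3LYP-D3(BJ)/def2-SVP, 6.0 eV. For the electronic description of the saddle point, charges are IAO charges and bond orders are Wiberg bond orders in the IAO basis, at B3LYP-D3(BJ)/def2-SVP. Partner A has given up 0.10 e of charge at the transition state, and partner B has taken up 0.10 e of charge at the transition state. The central carbon C5 carries a charge of 0.23 e on C5 at the reactant end of the path and a charge of 0.11 e on C5 at the transition state. Along the chain of atoms from C5 to C1, the saddle point has a bond order of 1.54 for C5-N3, a bond order of 1.41 for C4-N3 and a bond order of 1.41 for C1-C4. The bonds to H2 and the bond between C2 and C5 remain. C1-H2 has made 40% of its change in bond order, and C2-H2 has made 45% of its change in bond order. C2-C5 has made 33% of its change in bond order. On average the three forming and breaking bonds stand at 39% of their change in bond order, with a synchronicity of 0.92 at the transition state. The blind forecast that the transition state would be central does not hold: the saddle point is early.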